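At the reactant end of the path stands `C=[C:6]1[O:8][CH:1](O)[O:7]1`, a ring of four atoms in which two carbons and two oxygens alternate. C1 carries a hydrogen and a hydroxyl group and is joined to both ring oxygens, O7 and O8. C6 sits across the ring, is joined to the same two oxygens, and bears a methylene group through a double bond that points out of the ring. The products are `O[CH:1]=[O:8]` and `C=[C:6]=[O:7]`, so the ring has to be cut into two fragments, each keeping one carbon and one oxygen. Reading the labels across the arrow gives the bookkeeping. C1-O7 breaks. C6-O8 breaks. The two ring bonds that remain are the ones that hold each fragment intact: C1-O8 rises to a double bond in the acid fragment, and C6-O7 rises to a double bond in the cumulated fragment. All four reacting atoms are the ring atoms themselves, and the transition state is accordingly a ring of four atoms.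

The drawn structures leave several things open. How long are the two breaking bonds at the top of the path, and what bond order does each retain there? Where in the course of the bond changes does the transition state lie? How high is the barrier? And what does the far end of the path look like, in geometry and in energy?

Two conventions are needed for what comes next. On the electronic side, charges are IAO charges and bond orders are Wiberg bond orders in the IAO basis. As for the energetics, the level is B3LYP-D3(BJ)/def2-SVP in the gas phase and the energies are given in electronic energy, unless something else is named; a barrier is counted from the minimum at the reactant end of the path.

The natural place to look is the middle of the path, with attention to the two ring bonds that are being cut. The calculation gives that at 50% of the stretch of the path in which the bonds change the electronic energy at B3LYP-D3(BJ)/def2-SVP in the gas phase is 27.1 kcal/mol above the minimum at the reactant end of the path, with C1-O7 at 2.05 Å (bond order 0.27), C6-O8 at 1.54 Å (0.70). On the location of the saddle point itself, the transition state lies at 51% of the stretch of the path in which the bonds change. As a general description of its position, judged by how far the bond changes have come, the transition state is central.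

The two breaking bonds can also be set against each other at the saddle point: at the transition state, C1-O7 is further along than C6-O8. Each bond has its own marker along the path. For the bond at the carbon bearing the hydroxyl group, C1-O7 reaches half of its change at 40% of the stretch of the path in which the bonds change. For the bond at the carbon bearing the methylene group, C6-O8 reaches half of its change at 60% of that stretch. On the overall form of the process, along the path the bonds change in one stage.

The height of the climb is the next question. For the path's own level the calculation gives a barrier of 27.1 kcal/mol in electronic energy above the minimum at the reactant end of the path at B3LYP-D3(BJ)/def2-SVP in the gas phase. A single-point refinement on the same geometries yields a barrier of 29.4 kcal/mol in electronic energy above the minimum at the reactant end of the path at ωB97M-V/def2-TZVP//B3LYP-D3(BJ)/def2-SVP in the gas phase.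

What remains is the product end, where the two fragments face each other across what used to be the ring, and where the distances between them and the residual bond orders are the things to inspect. The calculation gives that at 99% of the stretch of the path in which the bonds change the electronic energy at B3LYP-D3(BJ)/def2-SVP in the gas phase is -0.3 kcal/mol above the minimum at the reactant end of the path, with C1-O7 at 2.44 Å (bond order 0.01), C6-O8 at 2.12 Å (0.11).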